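A: Here is the step as drawn: `CC(=O)N(C)[C@@H:5]1[CH2:4][C@H:2]2[CH:1]=[CH:7][C@@H:9]1[CH:8]=[CH:10]2>>CC(=O)N(C)[CH:5]=[CH2:4].[cH:2]1[cH:1][cH:7][cH:9][cH:8][cH:10]1`. Start with C5: it carries one hydrogen and a nitrogen, and that nitrogen bears a methyl group and an acetyl group. C4, its neighbour, is a methylene with two hydrogens.

B: What are C5 and C4 bonded to on their other sides?

A: C5 is bonded to the bridgehead C9, and C4 to the bridgehead C2. Each bridgehead carries one hydrogen and joins three bridges: C4 and C5 form the saturated one, C1 and C7 one alkene bridge, C10 and C8 the other.

B: That gives a bicycle with the double bonds C1-C7 and C8-C10, and the amide nitrogen on the saturated bridge. Which bonds have to go to reach the products?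

A: C2-C4 breaks and C9-C5 breaks. Those are the only bonds lost, and no new bond forms.

B: What do the fragments look like?

A: C4 and C5 leave as an alkene: C5-C4 rises to a double bond, and the nitrogen stays on C5, giving `C=CN(C)C(C)=O`. The other six carbons, C1, C2, C7, C8, C9 and C10, stay as one ring, and that ring leaves as `c1ccccc1`.

B: Do the ring bonds change as well?

A: Yes. C2-C1, C2-C10, C7-C9 and C9-C8 gain double-bond character, and the drawn double bonds C1-C7 and C8-C10 drop in bond order. One molecule enters and two leave.

B: How high is the barrier to this fragmentation?

A: Each number in a solvent rests on single points at the gas-phase geometries, in electronic energy at B3LYP-D3(BJ)/def2-SVP, and is set against the gas phase; the barrier is counted from the minimum at the reactant end of the path; up to 0.5 kcal/mol counts as about the same. The calculation finds a barrier of 25.6 kcal/mol in the gas phase.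

B: The acetyl group and the methyl group stay on the nitrogen in this step.

A: With the conductor-like model, acetonitrile lowers the barrier by 0.2 kcal/mol; toluene lowers it by 0.1 kcal/mol: both count as about the same as in the gas phase. With SMD, acetonitrile leaves the barrier unchanged to the tenth of a kcal/mol; toluene raises it by 0.2 kcal/mol: both count as about the same as in the gas phase.

B: For each solvent the two continuum models, the conductor-like one and SMD, give barriers within 0.5 kcal/mol of each other.

A: The charges are IAO charges.

B: The labelled atoms are the bridgeheads C2 and C9, the alkene carbons C1, C7, C8 and C10, the methylene C4 and the amide-bearing C5: C2-C4 and C9-C5 break, C5-C4 rises to a double bond, C2-C1, C2-C10, C7-C9 and C9-C8 gain double-bond character, and C1-C7 and C8-C10 drop in bond order.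

A: Signs aside, the labelled atoms bear about as much charge at the transition state as at the reactant end of the path. In every 100 steps computed alike whose labelled atoms bear about as much charge, signs aside, at the transition state, acetonitrile in the conductor-like model lowers the barrier in 47, raises it in 18 and leaves it about the same in 35: this step belongs to the 35 with about the same barrier; in SMD acetonitrile leaves this step's barrier about the same. B3LYP-D3(BJ)/def2-SVP puts this step's gas-phase barrier too low: on the same geometries ωB97M-V/def2-TZVP gives 32.9 kcal/mol.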